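Which bonds have to be made and broken in `N#CC1CCC[C:4](=[O+:6][O-:9])CCC1>>N#CC1CCC[C:4]2(CCC1)[O:6][O:9]2`?

The step drawn here, read from left to right, is a closure of a carbonyl oxide to a dioxirane.

Take the bonds in turn. C4-O9 forms, joining C4 to the terminal oxygen of its own side chain. C4-O6 drops to a single bond. No bond breaks in the drawing.

Now look at what carries those bonds. The reactant is a carbocycle of eight carbon atoms. One ring carbon bears the cyano group, and three methylene groups lie on either side between that carbon and C4. C4 is bonded to two ring methylene carbons and, by a double bond, to O6. O6 carries the positive formal charge and a single bond to O9, and O9 carries the negative formal charge.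

In the product, C4, O6 and O9 make a new ring, joined to the carbocycle at C4 alone, a spiro centre. C4 now bears two oxygens and two ring methylene carbons, while O6 and O9 each bear two single bonds and no formal charge.

One level throughout, B3LYP-D3(BJ)/def2-SVP, gas phase, geometries and harmonic frequencies included; in this class one molecule passes through the saddle point; each barrier is taken from the reactant at its lowest located minimum.

No vibration is ever at rest; what all of them keep at absolute zero is the zero-point energy, and its change enters the barrier.

This step's correction, -1.2 kcal/mol, is the barrier with zero-point energy, 25.7 kcal/mol, less the electronic barrier, 26.9 kcal/mol.

Four in five corrections among 32 counted steps of this class fall between -1.4 kcal/mol and -0.7 kcal/mol; the median is -0.9 kcal/mol; the step told here lies inside that range.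

The class's lesson for a further step: electronic barrier less 0.9 kcal/mol for the barrier with zero-point energy; a margin of 0.5 kcal/mol covered at least four in five counted steps.

Here: 26.0 kcal/mol with the median correction, 25.7 kcal/mol by the calculation: 0.3 kcal/mol apart, inside the margin.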